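Start with the groups that sit on the reacting atoms, and keep your eye on the labels as you read the step: `C[C:2]#[N+:3][S-:6].C[C:9](C)=[N:1]CC#N>>C[C:2]1=[N:3][S:6][C:9](C)(C)[N:1]1CC#N`. The step drawn here, read from left to right, is a 1,3-dipolar cycloaddition of a nitrile sulfide to an imine. What do you find on the left? In the nitrile sulfide, C2 carries a methyl group and is joined to N3 by a triple bond. N3 bears a formal positive charge, and S6 bears a formal negative charge. What about the imine? Its double bond lies between C9 and N1, C9 carries two methyl groups, and N1 carries a cyanomethyl group. Which atoms meet? You can read that off the right-hand side: C2 bonds to N1, and S6 bonds to C9. C2-N1 and S6-C9 are therefore the two new bonds. And what is gone? The triple bond C2-N3 stands as a double bond in the product, and N1-C9 drops to a single bond. On the right you have one molecule, with no formal charge on any atom. It contains a ring of five atoms: the nitrile sulfide brings three of them and the imine brings the other two. The two reaction energies told here are taken between the separate, relaxed molecules of the two sides, as the product side's energy less the reactant side's; everything here is at B3LYP-D3(BJ)/def2-SVP in the gas phase, the geometries and harmonic frequencies too; in this class two molecules become one. In electronic energy the reaction energy is -40.9 kcal/mol, with zero-point energy -36.8 kcal/mol: this step's correction comes to +4.1 kcal/mol. Zero-point energy is what vibrations hold even at absolute zero; one molecule made from two has more vibrations than the two had together. Leaving the class aside and counting all 22,029 computed steps in which two molecules become one, none larger than 28 non-hydrogen atoms, around a median of +4.5 kcal/mol, four in five of the corrections lie from +3.4 kcal/mol to +5.6 kcal/mol; for a step whose class is not counted, that gives: electronic reaction energy plus 4.5 kcal/mol, margin 1.1 kcal/mol. That margin comes from the classes counted, most of them cycloadditions, and holds less often outside them. Counting this class alone, 69 steps give a median correction of +3.9 kcal/mol, four in five between +3.4 kcal/mol and +4.7 kcal/mol; the step told here stands inside that range. The reaction energy with zero-point energy of a further step of this class is estimated by its electronic reaction energy plus 3.9 kcal/mol, the margin being 0.8 kcal/mol (how far that range reaches from its median); it is the correction's spread that the margin measures: how accurate the reaction energy is at this level is another matter. For this step the count of molecules alone leads to -36.4 kcal/mol, the calculation to -36.8 kcal/mol: a gap of 0.4 kcal/mol, inside the count's margin of 1.1 kcal/mol. With the class known, -40.9 kcal/mol plus 3.9 kcal/mol comes to -37.0 kcal/mol, which leaves 0.2 kcal/mol to the computed -36.8 kcal/mol, inside the class's margin of 0.8 kcal/mol; on this step the class's rule is the closer of the two.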